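One bond has to be made and one broken in `C/[N:3]=[CH:6]/[CH:7]=[C:4](/c1ccc(F)cc1)[O:5][C:9](C)=O>>C[N:3](/[CH:6]=[CH:7]\[C:4](c1ccc(F)cc1)=[O:5])[C:9](C)=O`. N3-C9 forms. O5-C9 breaks. The step drawn here, read from left to right, is a 1,5-shift of an acyl group from oxygen to nitrogen. The reactant is a neutral open chain of five reacting atoms, N3, C6, C7, C4 and O5, with an acetyl group on its oxygen end. N3 is an imine nitrogen: it carries a methyl group and a double bond to C6. C6 and C7 each carry one hydrogen and are joined by a single bond. C7 is doubly bonded to C4, which carries a para-fluorophenyl group and O5. O5 is the enol oxygen of an enol ester, single-bonded to C4 and to C9. C9 is the carbonyl carbon of the acetyl group; it bears a methyl group and a carbonyl oxygen, and neither of these takes part in any bond change. As drawn, the double bond between C7 and C4 has O5 and C6 on the same side, and the double bond between N3 and C6 has the methyl group and C7 on opposite sides. Along the chain, four further bonds change order. N3-C6 drops to a single bond and C6-C7 rises to a double bond; C7-C4 drops to a single bond and C4-O5 rises to a double bond. The para-fluorophenyl group takes part in none of these changes. In the product, N3 is an amide nitrogen bearing the methyl group, C6 and C9; the new double bond between C6 and C7 has N3 and C4 on the same side; and C4 is a ketone carbon with O5 as its carbonyl oxygen. Barriers from the reactant at its lowest located minimum, in electronic energy, in the gas phase, on geometries optimised at B3LYP-D3(BJ)/def2-SVP. This step's barrier is 7.0 kcal/mol at B3LYP-D3(BJ)/def2-SVP and 9.5 kcal/mol at B3LYP-D3(BJ)/def2-TZVP: it moves by +2.5 kcal/mol. Eight of ten of the 64 steps of its class computed alike show a move between +0.7 kcal/mol and +2.5 kcal/mol, with a median of +1.7 kcal/mol: this step lies at the upper edge of that span. The barrier at B3LYP-D3(BJ)/def2-SVP with the class's median added came within 1.0 kcal/mol of the barrier at B3LYP-D3(BJ)/def2-TZVP in eight of ten or more of these steps: allow for as much on a next step of the class. On this step itself 7.0 kcal/mol with the median added gives 8.7 kcal/mol, 0.8 kcal/mol from the 9.5 kcal/mol at B3LYP-D3(BJ)/def2-TZVP: within that allowance.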